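`C[C@H](c1ccccc1)n1cncc1[C:7](C)=[O:4].[FeH2:8]<-1<-2(<-[C-]#[O+])<-[P:1](C)(C)CC[NH:5]2CC[P:3]1(C)C`

Two parts of the system stay the same on both sides of the step: H8a on Fe8, and the phenylethyl group on the imidazole ring. The step reads `C[C@H](c1ccccc1)n1cncc1[C:7](C)=[O:4].[FeH2:8]<-1<-2(<-[C-]#[O+])<-[P:1](C)(C)CC[NH:5]2CC[P:3]1(C)C>>C[C@H](c1ccccc1)n1cncc1[C@@H:7](C)[O-:4].[FeH+:8]<-1<-2(<-[NH:5](CC[P:1]2(C)C)CC[P:3]1(C)C)<-[C-]#[O+]`. As drawn, the step is a hydride transfer from iron to a carbonyl carbon, which gives an ion pair. In the starting complex Fe8 holds carbon monoxide and an amine pincer with two dimethylphosphino arms. H8b sits on Fe8 beside H8a, and C7 belongs to the ketone group on the imidazole ring. In the drawing C7-H8b forms while Fe8-H8b breaks. Structures and energies rest on a neural network potential, OrbMol v2. All three points were computed with paired spins, as a singlet. This is a single step of the cycle, from a complex treated as formed. The two molecules make up a single complex at the start.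

The forecaster saw the structures, the type of step, the method and a remark on the start, and no number. The forecaster placed the hydrides H8a and H8b opposite each other, each weakening the other's bond, and judged H8b unusually hydridic and ready to leave. It took the carbon monoxide opposite N5 to withdraw some density and the electron-rich phosphine arms to make up for it, leaving the metal a strong hydride donor. C7 counted as a moderate acceptor, with the electron-rich imidazole ring donating into the carbonyl and the branched benzylic group adding some bulk, yet H5 on N5 was thought to guide the approach and lower the barrier considerably as O4 gathered charge. Separating charge in the gas phase looked costly, with nothing around the ion pair to stabilise it, but the tight contact between the alkoxide and H5 and a cationic iron centre supported by H8a were taken to offset that cost. The forecaster reasoned that a mildly uphill step pointed to a somewhat late saddle point, while the strongly hydridic metal held it towards early to central, with Fe8-H8b stretched and C7-H8b still long.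

OrbMol v2 approximates ωB97M-V/def2-TZVPD, and a small network taught at this level on like steps corrected its electronic energies. Zero-point energy is not part of the electronic energies, and a hydrogen moves in this step. The scale is gas-phase electronic energy, from the starting form. The reactant form faces a climb of 9.5 kcal/mol to the saddle point. The barrier starts from a single conformer and arrangement of the partners, and a lower one may exist. The end lies 5.7 kcal/mol above the start, and the product form has a return barrier of 3.8 kcal/mol. For the barrier the guess stood at 11.0 kcal/mol, 1.5 kcal/mol too high, and on end minus start the forecaster said 4.0 kcal/mol, which is 1.7 kcal/mol too low.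

H8b sits between Fe8 and C7 in the saddle-point structure. C7-H8b is 1.62 Å at the saddle point, and Fe8-H8b is 1.66 Å at the saddle point. On the amine side, at the saddle point O4···H5 stands at 1.74 Å, and N5-H5 is 1.04 Å in the transition state. O4-C7 is 1.26 Å at the transition state. Around the metal, Fe8-N5 is 2.07 Å at the saddle point, and at the transition state Fe8-P1 comes to 2.21 Å. Fe8-P3 is 2.19 Å at the saddle point, and at the transition state Fe8-H8a is 1.55 Å. H5 stays on N5, and at the end it holds O4 in an ion pair, and its own move was not followed. It is not drawn, but at the end H8b is still held by Fe8 as well. No bond lengths are given for the start and the end, as too few were checked. The guess of 1.62 Å for C7-H8b at the transition state met the computed value, and the guess for Fe8-H8b at the saddle, 1.72 Å, turned out 0.06 Å too long.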